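On the board we have `Br[C:1](=[CH2:7])[CH:8]=[O:3].CC(C)O[CH:4]=[C:6](C)C>>CC(C)O[C@@H:4]1[O:3][CH:8]=[C:1](Br)[CH2:7][C:6]1(C)C`. C1 carries the bromine and is bonded to the methylene end C7 and to the aldehyde carbon C8, whose oxygen is O3. In the other molecule, C4 carries the isopropoxy group and a hydrogen, C6 carries two methyl groups, and a double bond joins the two. Two bonds form, C7-C6 and O3-C4, and they close a six-membered ring. C1-C8 rises to a double bond. C7-C1 drops to a single bond, C8-O3 drops to a single bond, and C6-C4 drops to a single bond.

As drawn, from left to right, this step is a hetero-Diels-Alder reaction of a heterodiene with an alkene.

From the structures alone, one would expect polarization to matter. The forecaster reasoned that the bromine and the aldehyde would pull electron density out of one partner. It reasoned that the isopropoxy group would push density onto C6. That pairing should lower the barrier. The two methyl groups on C6 should work against it, since C6 would become a quaternary centre. The forecaster expected two pi bonds turning into two sigma bonds to release energy. It reasoned that trading a carbon-oxygen double bond for a single one would give some of that back. The new quaternary carbon and the lost conjugation of the enol ether should cost more.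

Now we need numbers. For everything that comes, energies are given in electronic energy at ωB97M-V/def2-TZVP//B3LYP-D3(BJ)/def2-SVP in the gas phase and a barrier is counted from the separated molecules, unless something else is named. The saddle point comes with a barrier of 12.6 kcal/mol in electronic energy above the separated molecules at ωB97M-V/def2-TZVP//B3LYP-D3(BJ)/def2-SVP in the gas phase. The blind forecast of 16.0 kcal/mol for the barrier in electronic energy above the separated molecules at ωB97M-V/def2-TZVP//B3LYP-D3(BJ)/def2-SVP in the gas phase lies 3.4 kcal/mol over the calculated value.

Let us walk through the kinds of energy from this bare starting value. Zero-point energy is the vibrational energy that a molecule keeps even at absolute zero. With that term in place we have a barrier of 14.8 kcal/mol in electronic energy with zero-point energy above the separated molecules at ωB97M-V/def2-TZVP//B3LYP-D3(BJ)/def2-SVP in the gas phase. Next on the board comes a barrier of 14.1 kcal/mol in enthalpy above the separated molecules at ωB97M-V/def2-TZVP//B3LYP-D3(BJ)/def2-SVP in the gas phase. The move to free energy brings a barrier of 29.1 kcal/mol in free energy (harmonic, 1 atm) above the separated molecules at ωB97M-V/def2-TZVP//B3LYP-D3(BJ)/def2-SVP in the gas phase. A different treatment of the low modes leaves us with a barrier of 29.4 kcal/mol in free energy (low modes after Grimme, 1 atm) above the separated molecules at ωB97M-V/def2-TZVP//B3LYP-D3(BJ)/def2-SVP in the gas phase. A change of standard state then gives a barrier of 27.5 kcal/mol in free energy (low modes after Grimme, 1 M) above the separated molecules at ωB97M-V/def2-TZVP//B3LYP-D3(BJ)/def2-SVP in the gas phase.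

So far every count starts at the separated molecules. The two partners can also form a complex, and that minimum is a starting point of its own. From there the calculation finds a barrier of 18.4 kcal/mol in electronic energy above the complex of the two partners at ωB97M-V/def2-TZVP//B3LYP-D3(BJ)/def2-SVP in the gas phase. The same complex, in the last kind of energy we used, gives a barrier of 21.8 kcal/mol in free energy (low modes after Grimme, 1 M) above the complex of the two partners at ωB97M-V/def2-TZVP//B3LYP-D3(BJ)/def2-SVP in the gas phase.

Now to where the step leads. The path ends with a reaction energy that comes to -30.6 kcal/mol in electronic energy between the minima at the two ends of the path at ωB97M-V/def2-TZVP//B3LYP-D3(BJ)/def2-SVP in the gas phase. The geometry method shows a reaction energy that comes to -26.7 kcal/mol in electronic energy between the minima at the two ends of the path at B3LYP-D3(BJ)/def2-SVP in the gas phase. The two sides show a reaction energy that comes to -38.0 kcal/mol in electronic energy between the separate, relaxed molecules of the two sides at ωB97M-V/def2-TZVP//B3LYP-D3(BJ)/def2-SVP in the gas phase. The blind forecast of -23.0 kcal/mol for the reaction energy in electronic energy between the separate, relaxed molecules of the two sides at ωB97M-V/def2-TZVP//B3LYP-D3(BJ)/def2-SVP in the gas phase lies 15.0 kcal/mol over the calculated value.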